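Which bonds have to be made and broken in `COC(OC)/[C:3](=[N:5]\C)[O:9][c:7]1ccccc1>>COC(OC)[C:3]([N:5](C)[c:7]1ccccc1)=[O:9]`? As drawn, from left to right, this step is a Chapman rearrangement. Read the left side with me. What is the reactant? It is an imidate: C3 has a double bond to N5, a single bond to O9, and a third bond to a carbon that bears two methoxy groups and a hydrogen. N5 carries a methyl group beside its double bond to C3. O9 is the bridge to the phenyl ring, and C7 is the ring carbon bonded to it. So where does the phenyl ring have to go? From O9 to N5, by way of C7, the one ring atom that changes its bonds. C7-O9 breaks and C7-N5 forms. Two further bonds change their order: O9-C3 rises to a double bond, and C3-N5 drops to a single bond. Count the neighbours of C3 and you find three on both sides of the arrow: O9, N5 and the dimethoxymethyl carbon. What about the groups that take no part? The methyl group on N5 and both methoxy groups stay where they are drawn, and the five other ring carbons bear what they bore. What is new on the right? An amide: C3 is now a carbonyl carbon, and N5 bears three carbons, the methyl carbon, C3 and C7. O9 bears C3 alone. Counted from the reactant at its lowest located minimum: electronic energies, gas phase, geometries from B3LYP-D3(BJ)/def2-SVP throughout. At M06-2X/def2-TZVP this step's barrier is 44.6 kcal/mol, at ωB97M-V/def2-TZVP 41.6 kcal/mol: a move by -3.0 kcal/mol. For that change the class's median is -3.1 kcal/mol over 117 steps computed alike; eight of ten lie between -3.9 kcal/mol and -2.7 kcal/mol; this step lies inside that span. For a next step of this class computed alike: add the class's median to the barrier at M06-2X/def2-TZVP and allow for 0.8 kcal/mol: in eight of ten or more of these steps the sum lay that near the barrier at ωB97M-V/def2-TZVP. For this step the sum is 41.5 kcal/mol and the barrier at ωB97M-V/def2-TZVP 41.6 kcal/mol: 0.1 kcal/mol apart, within the allowance; taken as it is, the barrier at M06-2X/def2-TZVP misses that at ωB97M-V/def2-TZVP by 3.0 kcal/mol; this step is one of the 117 steps counted.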